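The forecaster had the drawn structures, the list of bonds that change, and the level and medium of the calculation. It had no energy, no length and no bond order. What it saw was `O=[C:7]1[NH:9][CH2:3][CH2:8][NH:4]1`, a ring of five atoms in which the carbonyl carbon C7 sits between the nitrogens N9 and N4, while the carbons C3 and C8 close the other side.

What has to happen is plain from the drawing. C7-N9 breaks and C8-N4 breaks, so the ring falls into two molecules. C3-H3 breaks and C8-H3 forms, which moves H3 from C3 to the neighbouring carbon. The fragments are `[H]/[N:9]=[CH:3]/[CH3:8]` and `O=[C:7]=[NH:4]`.

How high would the barrier be? The forecaster reasoned that H3 moves only to the adjacent carbon and would have to bridge C3 and C8 in a tight arrangement of three centres. It thought that this awkward shift would take place while the ring pulls apart at two other places. The forecaster argued that the step would get no electronic assistance, since the urea nitrogens should resist giving up their carbon partners. It expected a barrier in the range of fragmentations that change several bonds at once.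

Where would the saddle point lie? The forecaster judged that the two unsaturated fragments should carry less bonding than the saturated ring, so that the transition state would be late. For the geometry it expected C3-H3 to be clearly elongated but still partly intact. It expected C8-N4 to be stretched in the manner of a saddle point that looks like the products.

Now the optimised structures, beginning with the hydrogen. The starting ring has C3-H3 at 1.10 Å at the reactant end of the path, and the saddle point has C3-H3 at 1.38 Å at the transition state. On this bond, the forecast of 1.35 Å for C3-H3 is 0.03 Å shorter than the calculated value and counts as a hit. On the receiving side, C8-H3 at the transition state, 1.42 Å, is longer than C3-H3, 1.38 Å. The vibration that carries the system over the top has a single imaginary frequency of 1292i cm-1. Within that mode, of the stretching of the four forming and breaking bonds in the imaginary mode, C8-H3 makes up 50%, and of the stretching of the four forming and breaking bonds in the imaginary mode, C3-H3 makes up 44%.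

The next question is the ring bond at C8. The calculation starts from C8-N4 at 1.45 Å at the reactant end of the path and arrives at C8-N4 at 2.23 Å at the transition state. The forecast of 2.05 Å for C8-N4 is 0.18 Å shorter than the calculated value. The ring bond at the carbonyl carbon can be set beside it: C7-N9 at the transition state, 1.55 Å, is shorter than C8-N4, 2.23 Å.

How far has each bond come? A word on the measures is needed: the bond orders are of Wiberg's kind, in the IAO basis and the charges are IAO charges, at B3LYP-D3(BJ)/def2-SVP. By that measure C8-N4 has covered 72% of the way to its product bond order at the transition state, whereas C7-N9 has covered 29% of the way to its product bond order. For the two bonds to hydrogen, C3-H3 has covered 54% of the way to its product bond order, and C8-H3 has covered 42% of the way to its product bond order. Two further bonds show an N9-C3 bond order of 1.32 and a C7-N4 bond order of 1.50. Charge is worth a look at N4, which has N4 with a charge of -0.38 e at the reactant end of the path and then N4 with a charge of -0.61 e at the transition state.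

What is the sequence along the whole path? In the computed path along the path C3-H3 and C8-H3 change together, and along the path C7-N9 lags behind C8-N4. As to its form, the path runs in two stages through a single transition state, with no minimum between them.

The position of the saddle point can now be asked. On average the four forming and breaking bonds stand at 49% of their change in bond order at the transition state. Regarding that position, the blind forecast that the transition state would be late does not hold: the transition state is central.

The energy remains. The convention is this: unless something else is named, an energy here is an electronic energy at ωB97M-V/def2-TZVP on geometries from B3LYP-D3(BJ)/def2-SVP in the gas phase, and a barrier is counted from the minimum at the reactant end of the path. Between the ring and the pair of fragments lies a reaction energy of 28.0 kcal/mol in electronic energy between the minima at the two ends of the path at ωB97M-V/def2-TZVP//B3LYP-D3(BJ)/def2-SVP in the gas phase. The climb to the saddle point comes out as a barrier of 94.0 kcal/mol in electronic energy above the minimum at the reactant end of the path at ωB97M-V/def2-TZVP//B3LYP-D3(BJ)/def2-SVP in the gas phase. For this height, the blind forecast of 80.0 kcal/mol for the barrier in electronic energy above the minimum at the reactant end of the path at ωB97M-V/def2-TZVP//B3LYP-D3(BJ)/def2-SVP in the gas phase lies 14.0 kcal/mol under the calculated value.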